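`C[BH-:5](C)[N+:4](c1cccc(Cl)c1)=[CH2:2]>>C[B:5](C)[N:4](c1cccc(Cl)c1)[CH3:2]`

`COC(=O)C[N+:4]([BH-:5](C)C)=[CH2:2]>>COC(=O)C[N:4]([B:5](C)C)[CH3:2]`

Each of the two reactions drawn here, read from left to right, is a hydride shift from boron to carbon in the Lewis adduct of a borane and an imine.

Same in both reactions: the core that reacts. Each reactant is one neutral molecule with formal charges on neighbouring atoms, plus on N4 and minus on B5. N4 has a double bond to the methylene carbon C2 and a single bond to B5. B5 carries two methyl groups and the hydrogen H5, four bonds in all. The bond changes are shared by the 3-chlorophenyl member and the (methoxycarbonyl)methyl member: H5-C2 forms and B5-H5 breaks. C2-N4 drops to a single bond in the same step. N4 and B5 are bonded on both sides of the arrow.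

The one changed group is the third substituent on N4. In the 3-chlorophenyl member, N4 is bonded directly to a benzene ring, with chlorine meta to that attachment point. In the (methoxycarbonyl)methyl member, N4 is bonded to a methylene carbon that carries a methyl ester group. Either way, the group sits on N4, one bond from each of C2 and B5, the two atoms that exchange H5. Each product is neutral: N4 bears a methyl group made up of C2 and the former H5, the varied group, and B5, which now has three bonds, two of them to its methyl groups.

The energies at both levels rest on the geometries optimised at B3LYP-D3(BJ)/def2-SVP; gaps of 1.0 kcal/mol or less are left uncalled; either member's barrier starts from the reactant at its lowest located minimum; the kind of energy and the medium stay the same throughout: electronic energy, in the gas phase.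

For the 3-chlorophenyl member the barrier at B3LYP-D3(BJ)/def2-SVP is 24.6 kcal/mol, for the (methoxycarbonyl)methyl member it is 27.3 kcal/mol, a gap of 2.7 kcal/mol with the 3-chlorophenyl member as the lower.

At ωB97M-V/def2-TZVP the barrier is 24.9 kcal/mol for the 3-chlorophenyl member and 26.4 kcal/mol for the (methoxycarbonyl)methyl member; the gap is 1.5 kcal/mol, and the lower barrier is the 3-chlorophenyl member's.

Going from B3LYP-D3(BJ)/def2-SVP to ωB97M-V/def2-TZVP, the barrier of the 3-chlorophenyl member moves by +0.3 kcal/mol, that of the (methoxycarbonyl)methyl member by -0.9 kcal/mol; taken as the (methoxycarbonyl)methyl member's barrier less the 3-chlorophenyl member's, the gap is +2.7 kcal/mol at B3LYP-D3(BJ)/def2-SVP and +1.5 kcal/mol at ωB97M-V/def2-TZVP, a move of 1.2 kcal/mol.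

With 115 pairs of 80 reactions of this class counted, a single barrier moves by a median of 0.7 kcal/mol, the gap of a pair by a median of 0.8 kcal/mol, signs left aside; eight of ten gaps keep within 1.5 kcal/mol; among the 75 pairs with a called gap at B3LYP-D3(BJ)/def2-SVP the order is the same at ωB97M-V/def2-TZVP for 65, the other way round for none and too close to call for 10; this pair is one of those counted.

As for a further pair of this class, the gap at ωB97M-V/def2-TZVP is estimated as the gap at B3LYP-D3(BJ)/def2-SVP, plus or minus 1.5 kcal/mol in eight cases of ten; against a gap's 0.8 kcal/mol, a barrier's own median move is 0.7 kcal/mol: no more; how true either level is lies outside these numbers.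

For this pair the gap's move is 1.2 kcal/mol: within the 1.5 kcal/mol of eight in ten; the order of the two holds, with the 3-chlorophenyl member the lower at B3LYP-D3(BJ)/def2-SVP as at ωB97M-V/def2-TZVP.

How often such an estimate holds was counted on some computed cases of the class; for further cases it may hold less often.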